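In `N#Cc1cccc([C:6]2=[CH:1][C@H:3]3CC[C@@H:2]2[C:4]3=[O:9])c1>>N#Cc1cccc([C:6]2=[CH:2]CC[CH:3]=[CH:1]2)c1.[C-:4]#[O+:9]` the bonds that break are C3-C4 and C2-C4, the only links between the carbonyl carbon C4 and the rest of the molecule. C4 leaves with O9 as carbon monoxide, and C4-O9, drawn double in the ketone, is drawn triple in that small molecule. The reactant is a ketone built on a six-membered carbon ring that holds one double bond, and the ketone carbon is joined to two carbons of that ring. The ring double bond lies between C6 and C1. C6 bears a phenyl ring with a cyano group meta to the point of attachment, and C1 bears one hydrogen. C3 and C2, the two carbons joined to C4, each carry one hydrogen and a methylene group, and these two methylene groups are bonded to each other. With C4 gone, C3-C1 rises to a double bond, C6-C2 rises to a double bond, and C1-C6 drops to a single bond. C3 and C2 now each bear one hydrogen and a double bond in place of their link to C4. The new organic molecule is a conjugated cyclohexadiene.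

This reaction's class has a card (the numbers of one class's reactions, counted together), which rests on 53 reactions of our own computing; each is, as drawn, a cheletropic loss of carbon monoxide from a cyclic ketone to a diene; they all start from a norborn-2-en-7-one with hydrogen or a methoxy, methoxycarbonyl, methyl, phenyl or trifluoromethyl group on a double-bond carbon of the ring; each holds 14 to 20 non-hydrogen atoms in all. From member to member of the card the group on the other double-bond carbon changes. At ωB97M-V/def2-TZVP//B3LYP-D3(BJ)/def2-SVP in the gas phase, all energies are electronic; a barrier counts from the minimum at the reactant end of the path. 37.9 kcal/mol is the card's median barrier, and 36.0 kcal/mol to 39.9 kcal/mol holds eight of ten of its barriers. How far the median of the others carries as an estimate, the members show: left out in turn and given it, they are missed by 1.2 kcal/mol on the mean; for 81% of them it lies within two kcal/mol. Made without this reaction, the estimate is 37.9 kcal/mol. Computed for this reaction itself, the barrier is 37.4 kcal/mol. This barrier lies inside the span in which eight of ten of the card's barriers lie. By 0.5 kcal/mol the estimate is too high: a miss smaller than the card's mean error, 1.2 kcal/mol. For the two breaking bonds the card keeps two counts: one of the shorter and one of the longer in each reaction; at the saddle point, the card has the shorter breaking bond (C2-C4 here) between 2.03 Å and 2.10 Å in eight of ten reactions and estimates 2.07 Å; calculated: 2.03 Å; the card has the longer breaking bond (C3-C4 here) between 2.11 Å and 2.23 Å in eight of ten reactions and estimates 2.14 Å; calculated: 2.18 Å.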